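I start with what the forecaster could see. It could see the structures, the bonds that change, the level, the medium and what was asked. It could see no number of the calculation. I begin from the same drawing. The reaction as drawn is `N[O:9][C:5](N)=O.C[C:1](C)=[CH2:6]>>C[C:1](C)([O:9]N)[CH2:6][C:5](N)=O`. Partner A is `N[O:9][C:5](N)=O`, which bears C5 and O9, and partner B is `[CH2:6]=[C:1](C)C`, which bears C1 and C6.

I read partner A. C5 is a carbonyl carbon. It carries an amino group and O9. O9 carries a nitrogen of its own. Now partner B. C1 and C6 share the double bond. C1 carries two methyl groups, and C6 is the methylene end. Next, the bond changes. C6-C5 forms. C1-O9 forms. C5-O9 breaks. C1-C6 drops to a single bond. That is two bonds formed and one broken. C1, C6, C5 and O9 make a ring of four atoms at the transition state.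

Now the forecaster's reasoning. The forecaster reasoned that this ring would align the breaking and forming orbitals poorly. It reasoned that no pericyclic stabilisation would lower the transition state. The forecaster thought the two methyl groups on C1 would help only modestly. It argued that the nitrogen next to O9 would weaken the C5-O9 bond. The forecaster expected a difficult step all the same, and it guessed a figure for the barrier. The forecaster expected C5-O9 to be noticeably stretched at the transition state and short of broken. It expected C1-O9 to be still long there. It guessed a figure for each of these two lengths. The forecaster inferred from them that the transition state would sit roughly midway between reactant and product.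

That ends the reasoning from the drawing. I turn to the calculation. What follows is electronic energy at ωB97M-V/def2-TZVP on geometries from B3LYP-D3(BJ)/def2-SVP in the gas phase wherever nothing else is named, with each barrier counted from the separated molecules. How high is the climb? With the saddle point and the minima on both sides kept as optimised at B3LYP-D3(BJ)/def2-SVP, the barrier in electronic energy above the separated molecules in the gas phase comes to 45.1 kcal/mol at B3LYP-D3(BJ)/def2-SVP, 52.8 kcal/mol at M06-2X/def2-TZVP and 50.1 kcal/mol at ωB97M-V/def2-TZVP. The blind forecast of 43.0 kcal/mol for the barrier in electronic energy above the separated molecules at ωB97M-V/def2-TZVP//B3LYP-D3(BJ)/def2-SVP in the gas phase was 7.1 kcal/mol too low.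

I take that and walk around the ring, one edge at a time. I begin with the bond that breaks. Partner A starts with a C5-O9 distance of 1.38 Å at the reactant end of the path. Next comes a C5-O9 distance of 1.60 Å at the transition state. The forecast of 1.90 Å for C5-O9 was 0.30 Å too long.

I move on to the new bond at the oxygen. The transition state has a C1-O9 distance of 2.04 Å. The forecast of 2.02 Å for C1-O9 was 0.02 Å too short, which counts as a hit. The product end has a C1-O9 distance of 1.44 Å at the product end of the path. Side by side, C1-O9 at the transition state, 2.04 Å, is longer than C5-O9, 1.60 Å.

One edge remains, the carbon-carbon link between the partners. The transition state holds a C6-C5 distance of 1.88 Å at the transition state, and the product end of the path holds a C6-C5 distance of 1.53 Å at the product end of the path.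

Lengths are one measure. Bond orders are the next. The bond orders are of Wiberg's kind, in the IAO basis and the charges are IAO charges, at B3LYP-D3(BJ)/def2-SVP. The transition state has C6-C5 with a bond order of 0.52 at the transition state, C1-O9 with a bond order of 0.28 and C5-O9 with a bond order of 0.63. Partner B's old double bond shows C1-C6 with a bond order of 1.29.

Does charge pass between the partners? Partner A has taken up 0.25 e of charge at the transition state, and partner B has given up 0.25 e of charge at the transition state. I check one atom on each side. Partner A's C5 shows C5 with a charge of 0.56 e at the reactant end of the path, then C5 with a charge of 0.51 e at the transition state. Partner B's C1 shows C1 with a charge of 0.06 e at the reactant end of the path, then C1 with a charge of 0.24 e at the transition state.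

How far has each bond come? I go through them one by one. C6-C5 has made 55% of its change in bond order. C1-O9 has made 30% of its change in bond order. C5-O9 has made 36% of its change in bond order. C6-C5 is further along than C5-O9 at the transition state. On average the three forming and breaking bonds stand at 40% of their change in bond order at the transition state, with a synchronicity of 0.82 at the transition state. Where on the path does the saddle point stand? The blind forecast that the transition state would be central holds: the transition state is central.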